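What the forecaster could see in this case was limited to the structures, the bonds that change, the level and the medium; what it could not see was any number of the calculation. The step is drawn as `COC(=O)[N-:6][N+:5](C)=[CH2:8].C[C:3]#[C:2]CC#N>>COC(=O)[N:6]1[N:5](C)[CH2:8][C:3](C)=[C:2]1CC#N`. The step drawn here, read from left to right, is a 1,3-dipolar cycloaddition of an azomethine imine to an alkyne. Partner A is `[CH2:8]=[N+:5](C)[N-:6]C(=O)OC`, which bears N5, N6 and C8, and partner B is `C[C:3]#[C:2]CC#N`, which bears C2 and C3.

The drawing settles the connectivity. In partner A, N5 bears a methyl group and the positive charge, and it is doubly bonded to the methylene carbon C8. N6 is bonded to N5 and bears the negative charge and the ester group. N5 therefore stands between C8 and N6, the two atoms that take up new bonds. In partner B, the triple bond joins C3, which carries a methyl group, to C2, which carries a cyanomethyl group. The new bonds are C8-C3 and N6-C2. As drawn, C8-N5 drops to a single bond, and C3-C2, drawn triple in partner B, is drawn double in the product. The product holds a five-membered ring.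

The forecaster reasoned that the ester group would pull the lone pair of N6 into the carbonyl. It expected N6 to be a weaker nucleophile and the cycloaddition to be slowed. The forecaster judged that the cyano group would pull only weakly from one carbon away, and that the alkyne would be essentially unactivated. The forecaster concluded from both features that the barrier above the complex of the partners would be raised. The forecaster pictured C8 as the more electrophilic end of the dipole, paired with a slightly more electron-rich C3. It expected C8-C3 to be somewhat more advanced at the saddle point. N6-C2 should lag a little, with the delocalized nitrogen and the cyanomethyl group in its way. Bending of the alkyne was expected to be partial, and the forecaster judged that the transition state would be central.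

The calculation locates a saddle point with a single imaginary frequency of 337i cm-1. Along the path the bonds change in one stage. Of the stretching of the two forming bonds in the imaginary mode, C8-C3 makes up 74%, and of the stretching of the two forming bonds in the imaginary mode, N6-C2 makes up 26%.

Distances come next. The optimised structure has C8-C3 measuring 2.26 Å at the transition state. The forecast of 2.22 Å for C8-C3 is 0.04 Å shorter than the calculated value and counts as a hit. On the nitrogen side the structure shows N6-C2 measuring 2.29 Å. The forecast of 2.32 Å for N6-C2 is 0.03 Å longer than the calculated value and counts as a hit. The finished ring has C8-C3 measuring 1.52 Å at the product end of the path and N6-C2 measuring 1.42 Å.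

How far have the bonds travelled at the saddle point? Charges are IAO charges and bond orders are Wiberg bond orders in the IAO basis, at B3LYP-D3(BJ)/def2-SVP. The two new contacts carry C8-C3 with a bond order of 0.29 at the transition state and N6-C2 with a bond order of 0.23. The bonds drawn in the partners stand at C8-N5 with a bond order of 1.44 and C3-C2 with a bond order of 2.48. C8-C3 has covered 29% of the way to its product bond order, and N6-C2 has covered 22% of the way to its product bond order. The two forming bonds have made 25% of their change in bond order on average. The blind forecast that the transition state would be central does not hold: the saddle point is early.

Between the partners, partner A has given up 0.03 e of charge at the transition state.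

The energetic account remains. The level is ωB97M-V/def2-TZVP//B3LYP-D3(BJ)/def2-SVP in the gas phase, the energies are given in electronic energy and a barrier is counted from the complex of the two partners, unless something else is named. For the frontier orbitals, the gap from the HOMO of partner A to the LUMO of partner B at B3LYP-D3(BJ)/def2-SVP, 6.4 eV, is larger than the gap from the HOMO of partner B to the LUMO of partner A at B3LYP-D3(BJ)/def2-SVP, 5.8 eV. The cost of bringing each partner into its saddle-point geometry appears in one comparison: the electronic distortion energy of partner B at B3LYP-D3(BJ)/def2-SVP in the gas phase, 10.5 kcal/mol, is smaller than that of partner A, 13.4 kcal/mol. Against this cost stands an electronic interaction energy of -21.7 kcal/mol between the two distorted partners at the transition state at B3LYP-D3(BJ)/def2-SVP in the gas phase. The whole path carries a reaction energy of -61.9 kcal/mol between the minima at the two ends of the path, in electronic energy at ωB97M-V/def2-TZVP//B3LYP-D3(BJ)/def2-SVP in the gas phase.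

The remaining question is the height of the barrier. One set of structures, the saddle point and the minima on both sides as optimised at B3LYP-D3(BJ)/def2-SVP, gives a barrier in electronic energy above the complex of the two partners in the gas phase of 11.5 kcal/mol at B3LYP-D3(BJ)/def2-SVP, 14.1 kcal/mol at M06-2X/6-311+G(d,p), 14.6 kcal/mol at ωB97X-D/6-311+G(d,p), 13.2 kcal/mol at ωB97X-D/def2-SVP and 14.0 kcal/mol at ωB97M-V/def2-TZVP. The blind forecast of 22.0 kcal/mol for the barrier in electronic energy above the complex of the two partners at ωB97M-V/def2-TZVP//B3LYP-D3(BJ)/def2-SVP in the gas phase lies 8.0 kcal/mol over the calculated value.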